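`C=C/[CH:7]=[N+:1](\C)[CH2-:2].OC[C:4]#[CH:3]`

Start with the bonds to make, C7-C3 and C2-C4, and read them off the reaction as drawn: `C=C/[CH:7]=[N+:1](\C)[CH2-:2].OC[C:4]#[CH:3]>>C=C[C@@H:7]1[N:1](C)[CH2:2][C:4](CO)=[CH:3]1`. As drawn, from left to right, this step is a 1,3-dipolar cycloaddition of an azomethine ylide to an alkyne. What do you have on the left? The ylide `C=C/[CH:7]=[N+:1](/[CH2-:2])C` carries its positive charge on N1 and its negative charge on C2, a methylene end. N1 also bears a methyl group, and C7, double-bonded to N1, bears a vinyl group and one hydrogen. The alkyne `[CH:3]#[C:4]CO` is propargyl alcohol: C3 is its terminal carbon, with one hydrogen, and C4 bears the hydroxymethyl group. And on the right? The product `C=C[C@H:7]1[CH:3]=[C:4](CO)[CH2:2][N:1]1C` is a single neutral molecule, a five-membered ring with one nitrogen and one carbon-carbon double bond. Which atoms meet? C7-C3 forms between the vinyl-bearing carbon of the ylide and the terminal carbon of the alkyne, and C2-C4 forms between the methylene end and the carbon with the hydroxymethyl group. Does any drawn bond break outright? None does. C7-N1 drops to a single bond, and C3-C4, triple on the left, is the double bond of the ring on the right. N1 is a neutral amine nitrogen in the product. C7 now holds four different substituents, which makes it a stereocentre, with the configuration as drawn. Electronic energies in the gas phase are used throughout; reaction energies are differences between the separate, relaxed molecules of the two sides; only the level of the energy changes: the geometries are those of B3LYP-D3(BJ)/def2-SVP. This step's reaction energy is -79.6 kcal/mol at B3LYP-D3(BJ)/def2-SVP and -72.3 kcal/mol at B3LYP-D3(BJ)/def2-TZVP; that is a shift of +7.3 kcal/mol. In this class, with 482 steps counted, the median shift is +7.2 kcal/mol, with eight of ten between +5.8 kcal/mol and +8.2 kcal/mol; this step, one of those counted, lies inside that span. With a further step of this class in hand, its reaction energy at B3LYP-D3(BJ)/def2-SVP plus 7.2 kcal/mol stands for the one at B3LYP-D3(BJ)/def2-TZVP; the margin is 1.4 kcal/mol, as far as that span reaches from the median; it is the shift's spread that the margin measures: how near either level comes to the true value is another matter. On this step: -79.6 kcal/mol plus 7.2 kcal/mol gives -72.4 kcal/mol, against -72.3 kcal/mol at B3LYP-D3(BJ)/def2-TZVP, 0.1 kcal/mol away, inside the margin. On the same geometries the more reliable ωB97M-V/def2-TZVP gives this step a reaction energy of -84.9 kcal/mol.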